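In `C[C:7](=[O:5])[O:8][C@H:1](c1ccccc1F)[CH3:3]` the carbon C1 carries four different groups: a hydrogen, the methyl carbon C3, a benzene ring with fluorine on the ring carbon next to the point of attachment, and the ester oxygen O8. O8 links C1 to the carbonyl carbon C7, which bears the carbonyl oxygen O5 and a methyl group of its own, so the molecule is the acetate of a secondary benzylic alcohol. C3 bears three hydrogens, and the one among them that moves is called H3. The reaction as drawn is `C[C:7](=[O:5])[O:8][C@H:1](c1ccccc1F)[CH3:3]>>C[C:7]([OH:5])=[O:8].Fc1ccccc1[CH:1]=[CH2:3]`, with the products `C[C:7](=[O:8])[OH:5]` and `[CH2:3]=[CH:1]c1ccccc1F`. As drawn, from left to right, this step is an ester pyrolysis (syn elimination of an acid from a carboxylic or carbonic ester). No further reagent stands on either side: one molecule of ester gives two product molecules, acetic acid and ortho-fluorostyrene. One bond forms and two break. The H3-C3 bond breaks and the H3-O5 bond forms, so H3 passes from the methyl carbon to the carbonyl oxygen of the same molecule. The C1-O8 bond breaks, and this parts the acetate unit from the benzylic carbon. C3-C1 rises to a double bond, O8-C7 rises to a double bond, and C7-O5 drops to a single bond. C1 is a stereocentre in the ester and is an alkene carbon in the styrene, where it bears the ring and one hydrogen, and C3 is a methylene end. In the acid, O5 is the hydroxyl oxygen and O8 the carbonyl oxygen. The fluorinated ring and the methyl group on C7 are drawn alike on both sides. At the saddle point the reacting atoms C1, C3, H3, O5, C7 and O8 form a ring of six atoms. Counted from the reactant at its lowest located minimum: electronic energies, gas phase, geometries from B3LYP-D3(BJ)/def2-SVP throughout. Between B3LYP-D3(BJ)/def2-SVP and ωB97M-V/def2-TZVP this step's barrier moves by +6.1 kcal/mol: from 43.7 kcal/mol to 49.8 kcal/mol. Its class, 95 steps computed alike, has a median of +4.6 kcal/mol for that change, with eight of ten from +3.4 kcal/mol to +6.2 kcal/mol: this step lies inside that span. A next step of this class computed alike: its barrier at B3LYP-D3(BJ)/def2-SVP plus the class's median, give or take 1.6 kcal/mol, is what to expect at ωB97M-V/def2-TZVP: it held in eight of ten or more of these steps. On this step itself 43.7 kcal/mol with the median added gives 48.3 kcal/mol, 1.5 kcal/mol from the 49.8 kcal/mol at ωB97M-V/def2-TZVP: within that allowance; without the median added the miss is 6.1 kcal/mol; this step is itself among the 95 steps counted.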